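Notes to self on a hydrogen loss from one carbon. What the forecaster could see: the drawn structures, the list of bonds that change, and what was asked. What it could not see: any number of the calculation.

The reaction as drawn is `CN(C)C(N)(N)[CH2:9][OH:1]>>[H]/[O+:1]=[C-:9]/C(N)(N)N(C)C.[H][H]`. In the reactant `CN(C)C(N)(N)[CH2:9][OH:1]`, C9 carries two hydrogens, H9a and H9b, the hydroxyl oxygen O1, and a carbon that bears two amino groups and a dimethylamino group. In the products the two hydrogens make a molecule of their own, and C9 keeps only two neighbours. Reading the bonds off the drawing: C9-H9a breaks, C9-H9b breaks, and H9a-H9b forms. The reacting atoms at the saddle point make a ring of three atoms.

Now the forecast. The forecaster reasoned that two strong bonds from carbon to hydrogen would have to be given up while the new bond between the hydrogens would repay only part of the cost. It reasoned that the carbon left behind would be a divalent centre, helped by donation from the oxygen lone pair. The forecaster concluded that the reaction should be strongly uphill and that the barrier should be very large. The forecaster argued that a product so high above the reactant should give a late transition state. The forecaster pictured a tight triangle, in which C9-H9b would be stretched well beyond its normal length and H9a-H9b would sit close to its final separation.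

Next, the calculated geometry. The saddle point shows H9a-H9b at 0.91 Å and C9-H9a at 1.79 Å and C9-H9b at 1.28 Å at the transition state. The two bonds from C9 differ there: C9-H9a at the transition state, 1.79 Å, is longer than C9-H9b, 1.28 Å.

For bond orders I need the definitions: the bond orders are of Wiberg's kind, in the IAO basis and the charges are IAO charges, at B3LYP-D3(BJ)/def2-SVP on the data set's geometries. On how much each bond has changed: H9a-H9b stands at 42% of its change in bond order at the transition state, and C9-H9b stands at 44% of its change in bond order. For the other bond from carbon, C9-H9a stands at 50% of its change in bond order. As an average, the three forming and breaking bonds have made 45% of their change in bond order on average. The bond to oxygen is worth a look too, and the calculation gives a C9-O1 bond order of 1.18.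

Now the energies, and the convention for them: energies are given in electronic energy at B3LYP-D3/TZVP in the gas phase, unless something else is named, and a barrier is counted from the reactant as the data set optimised it on its own. The RGD1 data set gives the energies, at B3LYP-D3/TZVP; ours, on the set's geometries, are the bond orders and charges, at B3LYP-D3(BJ)/def2-SVP; the set assigned the saddle point to this reaction with a trained classifier, and it reports no path followed from it at a DFT level. For the forward direction the calculation gives a 92.4 kcal/mol barrier in electronic energy at B3LYP-D3/TZVP in the gas phase (above the reactant as the data set optimised it on its own). Between the two sides it gives a reaction energy in electronic energy at B3LYP-D3/TZVP in the gas phase (between the molecules of the two sides, each as the data set optimised it on its own) that comes to 69.3 kcal/mol. For the way back it gives a 23.1 kcal/mol reverse barrier in electronic energy at B3LYP-D3/TZVP in the gas phase (above the separate products, each as the data set optimised it on its own).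

Verdicts, item by item. On the barrier: the blind forecast of 86.0 kcal/mol for the barrier in electronic energy at B3LYP-D3/TZVP in the gas phase (above the reactant as the data set optimised it on its own) came out 6.4 kcal/mol too low. On the new bond between the hydrogens: the blind forecast of 0.95 Å for H9a-H9b at the transition state came out 0.04 Å too long, which counts as a hit. On the carbon-hydrogen bond that was asked about: the forecast of 1.55 Å for C9-H9b came out 0.27 Å too long. On the position of the transition state: the blind forecast that the transition state would be late does not hold: the saddle point is central.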